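`C[BH-:4](C)[O+:7]=[C:3]1CCC1`

Two methyl groups and a hydrogen, H4, sit on boron B4, and oxygen O7 links B4 to C3 in the reaction as drawn: `C[BH-:4](C)[O+:7]=[C:3]1CCC1>>C[B:4](C)[O:7][CH:3]1CCC1`.

The step drawn here, read from left to right, is a hydride shift from boron to carbon in the Lewis adduct of a borane and a carbonyl compound.

On the left, the carbonyl partner is cyclobutanone, a ring of four carbons, and the borane partner is dimethylborane. B4 carries a formal negative charge and O7 a formal positive one, while C3 is double-bonded to O7 and bears no hydrogen. The right side is a neutral molecule with no formal charges, a cyclobutyl group joined through its oxygen to the boron. H4-C3 forms and B4-H4 breaks: H4 passes from B4 to C3. C3-O7 drops to a single bond. On the product side, C3 carries the former H4, O7 and two ring carbons, and B4 has three neighbours, two methyl carbons and O7.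

Reaction energies are differences between the reactant and the product, each at its lowest located minimum; one set of geometries, optimised at B3LYP-D3(BJ)/def2-SVP, serves both levels; electronic energies in the gas phase are used throughout.

This step's reaction energy is -43.1 kcal/mol at M06-2X/def2-TZVP and -40.7 kcal/mol at ωB97M-V/def2-TZVP; that is a shift of +2.4 kcal/mol.

Over 253 counted steps of this class, the same change of level shifts the reaction energy by +2.2 kcal/mol in the median, by +1.8 kcal/mol to +2.6 kcal/mol in eight of ten; this step is among those counted and lies inside that span.

For a further step in this class, the class's rule gives its reaction energy at ωB97M-V/def2-TZVP as the one at M06-2X/def2-TZVP plus 2.2 kcal/mol, usually to within 0.4 kcal/mol, that span's farthest reach from its median; what the margin covers is the shift's spread among the counted steps, not the error of either level.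

On this step: -43.1 kcal/mol plus 2.2 kcal/mol gives -40.9 kcal/mol; the value computed at ωB97M-V/def2-TZVP is -40.7 kcal/mol; 0.2 kcal/mol apart, inside the margin.

How often such an estimate holds was counted on some computed cases of the class; for further cases it may hold less often.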